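What happens to the atoms of this bromine-bearing azide, and how high is the barrier of the step?

Start with the groups on the reacting atoms in `Br/[CH:1]=[CH:2]/[CH2:9][N:6]=[N+:8]=[N-:5]>>Br[C@@H:1]([N:5]=[N+:8]=[N-:6])[CH:2]=[CH2:9]`. C1 carries a bromine and one hydrogen and is joined by a double bond to C2, which bears one hydrogen. C9 is a methylene carbon on the far side of C2, and it holds the azide chain through N6, with N8 in the middle and N5 at the free end.

The step drawn here, read from left to right, is a [3,3]-sigmatropic shift of an allylic azide (Winstein rearrangement).

N5-C1 forms and N6-C9 breaks. C2-C1 drops to a single bond, and C9-C2 rises to a double bond. In the product C1 is a stereocentre holding the azide through N5 beside its bromine, C9 is a terminal methylene, and N6 is the free end of the azide.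

One level throughout, B3LYP-D3(BJ)/def2-SVP, gas phase, geometries and harmonic frequencies included; in this class one molecule passes through the saddle point; each barrier is taken from the reactant at its lowest located minimum.

The energy that vibrations keep at absolute zero, the zero-point energy, differs between starting point and saddle point: that difference is added to the electronic barrier.

This step's barrier: 27.6 kcal/mol in electronic energy, 26.2 kcal/mol with zero-point energy; the correction is -1.4 kcal/mol.

71 steps of the class are counted: their median correction is -1.4 kcal/mol, and four of five run from -1.6 kcal/mol to -1.1 kcal/mol; this step's correction lies inside that range.

With only the electronic barrier of a further step in hand: take off 1.4 kcal/mol, keep 0.3 kcal/mol as margin; at least four of five counted steps lay inside.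

Checked on this step itself: 26.2 kcal/mol from the rule, 26.2 kcal/mol from the calculation, a distance of 0.0 kcal/mol, inside the margin.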